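`C[C:3](=[O:6])/[CH:9]=[CH:2]\[O:7][C:1](=O)c1ccoc1`

Let us begin with what is drawn on the board. C1 is an ester carbonyl carbon that carries a furan ring, and it is bonded through O7 to C2. C2 shares a double bond with C9, C9 is joined to C3, and C3 carries a methyl group and a double bond to O6. So two oxygens flank a chain of three carbons, and the acyl group sits on one of them.

We write out the step as drawn: `C[C:3](=[O:6])/[CH:9]=[CH:2]\[O:7][C:1](=O)c1ccoc1>>C/[C:3]([O:6][C:1](=O)c1ccoc1)=[CH:9]/[CH:2]=[O:7]`

As drawn, from left to right, this step is a 1,5-shift of an acyl group between the two oxygens of an enol ester of a 1,3-dicarbonyl compound.

Reading across the two sides, O6-C1 forms and O7-C1 breaks. C3-C9 rises to a double bond, and C2-O7 rises to a double bond. C9-C2 drops to a single bond, and O6-C3 drops to a single bond. The furan ring stays on C1 and the methyl group stays on C3.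

What would someone expect from these structures alone? The forecaster reasoned that the Z geometry would bring O6 close to C1. It expected the furan ring to make C1 a little more electrophilic, which is probably mistaken, since this electron-rich ring is a π donor to the carbonyl group. It thought a neutral, uncatalysed acyl transfer would still have to pass a partly charge-separated tetrahedral geometry. It expected the cyclic arrangement to reduce that cost somewhat. The forecaster judged that a more substituted double bond at C3 would roughly cancel the trade of a ketone carbonyl for an aldehyde carbonyl. It expected a step close to thermoneutral and slightly uphill.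

Now we need a convention for the energies. Barriers are counted from the reactant at its lowest located minimum; unless something else is named they are given in electronic energy, in the gas phase, at ωB97M-V/def2-TZVP//B3LYP-D3(BJ)/def2-SVP.

The calculation puts a 22.4 kcal/mol barrier in electronic energy above the reactant at its lowest located minimum at ωB97M-V/def2-TZVP//B3LYP-D3(BJ)/def2-SVP in the gas phase. The blind forecast of 28.0 kcal/mol for the barrier in electronic energy above the reactant at its lowest located minimum at ωB97M-V/def2-TZVP//B3LYP-D3(BJ)/def2-SVP in the gas phase lies 5.6 kcal/mol over the calculated value.

Now we go through the kinds of energy one at a time. With zero-point energy included, we write a 21.4 kcal/mol barrier in electronic energy with zero-point energy above the reactant at its lowest located minimum at ωB97M-V/def2-TZVP//B3LYP-D3(BJ)/def2-SVP in the gas phase. Enthalpy brings a 21.0 kcal/mol barrier in enthalpy above the reactant at its lowest located minimum at ωB97M-V/def2-TZVP//B3LYP-D3(BJ)/def2-SVP in the gas phase. Free energy brings a 21.9 kcal/mol barrier in free energy (harmonic, 1 atm) above the reactant at its lowest located minimum at ωB97M-V/def2-TZVP//B3LYP-D3(BJ)/def2-SVP in the gas phase. The Grimme treatment of the low modes brings a 22.0 kcal/mol barrier in free energy (low modes after Grimme, 1 atm) above the reactant at its lowest located minimum at ωB97M-V/def2-TZVP//B3LYP-D3(BJ)/def2-SVP in the gas phase.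

The standard state of a free energy for a dissolved species is a concentration of a mole per litre. On that footing the harmonic treatment has a 21.9 kcal/mol barrier in free energy (harmonic, 1 M) above the reactant at its lowest located minimum at ωB97M-V/def2-TZVP//B3LYP-D3(BJ)/def2-SVP in the gas phase. The Grimme treatment has a 22.0 kcal/mol barrier in free energy (low modes after Grimme, 1 M) above the reactant at its lowest located minimum at ωB97M-V/def2-TZVP//B3LYP-D3(BJ)/def2-SVP in the gas phase.

Then there is the question of where the count begins. The path has a minimum of its own at the reactant end, and counting from there we write an 18.4 kcal/mol barrier in electronic energy above the minimum at the reactant end of the path at ωB97M-V/def2-TZVP//B3LYP-D3(BJ)/def2-SVP in the gas phase.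

Where does the step lead? We find a reaction energy in electronic energy between the minima at the two ends of the path at ωB97M-V/def2-TZVP//B3LYP-D3(BJ)/def2-SVP in the gas phase that comes to 0.4 kcal/mol. We also note a reaction energy in electronic energy between the minima at the two ends of the path at B3LYP-D3(BJ)/def2-SVP in the gas phase that comes to -0.2 kcal/mol. The board also carries a reaction energy in electronic energy between the separate, relaxed molecules of the two sides at ωB97M-V/def2-TZVP//B3LYP-D3(BJ)/def2-SVP in the gas phase that comes to 3.4 kcal/mol. The blind forecast of 2.0 kcal/mol for the reaction energy in electronic energy between the separate, relaxed molecules of the two sides at ωB97M-V/def2-TZVP//B3LYP-D3(BJ)/def2-SVP in the gas phase lies 1.4 kcal/mol under the calculated value and counts as a hit.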